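In `C1COC([N:10]=[C:5]=[N:4]C2OCCO2)O1.[O:2]=[CH:7][OH:8]>>C1COC([NH:10]/[C:5](=[N:4]/C2OCCO2)[O:2][CH:7]=[O:8])O1` the bonds to make are N10-H8 and C5-O2, and the bond to break is O8-H8. The step drawn here, read from left to right, is an addition of a carboxylic acid to a carbodiimide over a ring of six, giving the O-acylisourea.

The left side holds two molecules. The carbodiimide `[C:5](=[N:10]C1OCCO1)=[N:4]C1OCCO1` has C5 as its carbodiimide carbon, drawn with a double bond to N10 on one side and to N4 on the other. Each of these two nitrogens bears a ring of five atoms, two oxygens and three carbons, attached through the ring carbon that lies between the two oxygens. The two ends are drawn alike, and the labels N10 and N4 mark only which nitrogen takes the hydrogen. The other molecule is formic acid `[O:2]=[CH:7][OH:8]`. O2 is its carbonyl oxygen, and O8 is its hydroxyl oxygen, the one that holds H8. C7 is the carbon between them. No atom on either side is drawn with a formal charge.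

The right side holds one molecule, `[O:8]=[CH:7][O:2]/[C:5](=[N:4]\C1OCCO1)[NH:10]C1OCCO1`, with every atom of both partners in it. The former H8 now stands on N10, and O2 bridges C5 and C7. O2-C7 drops to a single bond and C7-O8 rises to a double bond. O8 is now the carbonyl oxygen of the formate part. N10-C5 drops to a single bond.

For both reaction energies the reactant side's energy is taken off the product side's: a difference between the separate, relaxed molecules of the two sides; throughout this class two molecules become one; everything here is at B3LYP-D3(BJ)/def2-SVP in the gas phase, the geometries and harmonic frequencies too. In electronic energy the reaction energy is -18.7 kcal/mol, with zero-point energy -16.3 kcal/mol: this step's correction comes to +2.4 kcal/mol. Joining two molecules into one turns part of their free motion into vibrations; each vibration holds zero-point energy even at absolute zero, and the product side carries more of that energy: the surplus is the correction. Whatever the class, over 30,156 computed steps in which two molecules become one, the largest with 28 non-hydrogen atoms, the corrections centre on a median of +4.5 kcal/mol, with four in five between +3.4 kcal/mol and +5.6 kcal/mol; so the rule by the count of molecules reads, for a step of no known class: its electronic reaction energy plus 4.5 kcal/mol, with 1.1 kcal/mol as the margin. That count is mostly of cycloadditions, though, and a whole class of any kind can lie outside its margin. +2.7 kcal/mol is the median correction of 71 counted steps of this one class; four in five of them lie from +2.5 kcal/mol to +3.0 kcal/mol; this step's own correction lies under that range. For a further step of the class: add 2.7 kcal/mol to its electronic reaction energy to obtain the one with zero-point energy; margin 0.3 kcal/mol (how far that range reaches from its median: at least four in five of the counted steps stay within that margin); a margin here is on the correction alone, not on the reaction energy's own accuracy. For this step the estimate by the count of molecules is -14.2 kcal/mol, the computed value -16.3 kcal/mol: 2.1 kcal/mol away, outside the count's margin of 1.1 kcal/mol. By the class's rule the estimate is -18.7 kcal/mol plus 2.7 kcal/mol, or -16.0 kcal/mol: a gap of 0.3 kcal/mol to the computed -16.3 kcal/mol, inside that rule's margin of 0.3 kcal/mol; on this step the class's rule is the closer of the two; a step beyond the end of the class's range that lies nearer the median can still lie inside the class's margin, which is that range's longer side.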